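Start from the drawing: `CCC(=O)c1ccc(/[C:5]([N:7]=[N+:4]=[N-:6])=[N:3]\C)cc1>>CCC(=O)c1ccc(-[c:5]2[n:7][n:4][n:6][n:3]2C)cc1`. As drawn, from left to right, this step is an azide-tetrazole ring closure.

C5 carries three things: the aryl ring, the azide through N7, and a double bond to N3. N3 bears a methyl group and has C5 as its other neighbour. The azide is a chain of three nitrogens, N7, N4 and N6, drawn with the plus charge on N4 and the minus charge on the end atom N6. The aryl ring is a benzene ring with two substituents para to each other: C5 on one side, and on the other a propanoyl group, a ketone carbonyl with an ethyl group on it. Counting along the connectivity, N3, C5, N7, N4 and N6 make an open stretch of five atoms, with N3 at one end and N6 at the other, so a bond between the two ends closes a ring. That bond is N3-N6, the one new bond of the step. The product `CCC(=O)c1ccc(-[c:5]2[n:7][n:4][n:6][n:3]2C)cc1` has a five-membered ring of one carbon and four nitrogens, with no formal charges on it. In its Kekulé drawing, C5-N7 rises to a double bond, and N3-C5 and N4-N7 drop to single bonds. N3 now bears the methyl group, C5 and N6, and C5 holds the aryl ring as its one substituent outside the ring.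

On geometries from B3LYP-D3(BJ)/def2-SVP throughout: electronic energies in the gas phase, with barriers from the reactant at its lowest located minimum. From M06-2X/def2-TZVP to ωB97M-V/def2-TZVP this step's barrier goes from 16.7 kcal/mol to 13.8 kcal/mol: by -2.9 kcal/mol. In its class 430 steps are computed alike, median move -3.4 kcal/mol; eight of ten of those steps lie between -3.6 kcal/mol and -2.9 kcal/mol: this step lies at the upper edge of that span. The barrier at ωB97M-V/def2-TZVP of a next step computed alike is estimated by its barrier at M06-2X/def2-TZVP with the class's median added, give or take 0.5 kcal/mol: eight of ten or more of the steps counted came within the allowance. With no median added, this step's two barriers, 16.7 kcal/mol and 13.8 kcal/mol, are 2.9 kcal/mol apart; after the median is added the sum, 13.3 kcal/mol, stands 0.5 kcal/mol away, within the allowance. This step belongs to the 430 steps counted.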